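Start with what forms and what breaks, all of it in one drawing: `[Pd+:3]<-1(<-[n:6]2ccccc2-c2[n:5]1cccc2)[CH2:4][CH2:1]c1cc(-c2oc(cc2)CN2CCN(C)CC2)ccc1F>>[PdH+:3]<-1<-2(<-[n:6]3ccccc3-c3[n:5]2cccc3)<-[CH2:4]=[CH:1]1c1c(F)ccc(-c2ccc(CN3CCN(C)CC3)o2)c1`. In the drawing Pd3-H1 forms while C1-H1 breaks; C1 joins Pd3 as part of the bound alkene. What happens here is the loss of a beta hydrogen from a cationic palladium alkyl to the metal. At the start Pd3 carries bipyridine. Both geometries and energies come from a neural network potential, OrbMol v2.

Now I read the start off the drawing. N5 and N6 are the ring nitrogens of the two joined pyridine rings, and together with Pd3 they close a chelate ring. The metal also holds the alkyl chain through C4, a methylene carbon. C4 is bonded to C1, and C1 carries H1, one further hydrogen and a benzene ring. That ring has fluorine on the carbon next to the attachment point and a furan ring on the carbon para to the fluorine. From the furan a methylene bridge leads to a nitrogen of a piperazine ring, and the far nitrogen of that ring carries a methyl group. All of that far end keeps its bonds from start to end. At the end, Pd3 holds the former H1, the side-on alkene of C4 and C1, and the same two nitrogens.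

The drawing leaves some things open, and I want them answered before the numbers. Is H1 already touching the metal at the start? At the start H1 and C1 are held by Pd3 in an agostic contact that is not drawn. Which atoms stand opposite each other across Pd3? At the start C4 stands across Pd3 from N5, at the end the former H1 from N6; forms with the ligands rearranged were left out. What is the total charge of the system? The whole is a cation with one charge, taken without a counterion.

Now the shape, starting with the moving hydrogen. C1-H1 is 1.25 Å at the outset and 1.72 Å at the top. Pd3-H1 is 1.54 Å at the top and 1.51 Å at the finish. Pd3-C1 is 2.27 Å at the outset and 2.26 Å at the top.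

Next comes the chain that turns into the alkene. Pd3-C4 is 1.99 Å at the outset, 2.08 Å at the top and 2.20 Å at the finish. C4-C1 goes from 1.47 Å through 1.40 Å at the top to 1.37 Å.

Then I check the chelate side of the metal. At the outset Pd3-N6 is 2.08 Å, at the top 2.15 Å, at the finish 2.18 Å. Pd3-N5 runs from 2.14 Å through 2.10 Å at the top to 2.07 Å. At the outset the angle C4-Pd3-N6 is 105°, at the top 100°, at the finish 101°.

Last come the energies, and first where they come from. OrbMol v2 approximates ωB97M-V/def2-TZVPD, and a small network trained at this level on similar steps corrected its electronic energies. Zero-point energy is missing from the electronic energies, while a hydrogen moves in this step. Counting starts at the starting minimum, with gas-phase electronic energy. The step crosses a barrier that comes to 3.2 kcal/mol. A single initial conformer lies behind the barrier. The end lies 1.3 kcal/mol above the start. In one direction, forward or back, the barrier is near the error of the method. Just this step of the cycle was calculated.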